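Which bonds change in the step `Clc1ccc([C:8]#[N+:2][S-:6])cc1.C[C:1]#[C:4]C(F)(F)F>>C[c:1]1[c:8](-c2ccc(Cl)cc2)[n:2][s:6][c:4]1C(F)(F)F`, and how high is its barrier?

In `Clc1ccc([C:8]#[N+:2][S-:6])cc1`, C8 carries a para-chlorophenyl group and is drawn with a triple bond to N2. N2 bears a formal positive charge and is joined to S6, which bears a formal negative charge and has no other substituent. In `C[C:1]#[C:4]C(F)(F)F`, the triple bond runs between C1 and C4: C1 carries a methyl group, C4 carries a trifluoromethyl group, and neither alkyne carbon bears a hydrogen. As drawn, from left to right, this step is a 1,3-dipolar cycloaddition of a nitrile sulfide to an alkyne.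

Two bonds form in this step. C8-C1 forms between the carbon that carries the aryl group and the alkyne carbon that carries the methyl group. S6-C4 forms between the terminal sulfur and the alkyne carbon that carries the trifluoromethyl group. The chain C8, N2, S6 is therefore joined at both ends to the alkyne unit, with C8 paired to C1 and S6 paired to C4. C8-N2 is drawn as a triple bond in the nitrile sulfide and as a ring bond in the product, and C1-C4 is likewise drawn as a triple bond in the alkyne and as a ring bond in the product. The nitrogen-sulfur bond joins the same two atoms on both sides. New in `C[c:1]1[c:8](-c2ccc(Cl)cc2)[n:2][s:6][c:4]1C(F)(F)F` is a five-membered ring, in which nitrogen and sulfur are neighbours. C8 bears the aryl group, C1 the methyl group, and C4 the trifluoromethyl group, and N2 and S6 carry no formal charge.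

Counted from the separated molecules: electronic energies, gas phase, geometries from B3LYP-D3(BJ)/def2-SVP throughout. From M06-2X/def2-TZVP to ωB97M-V/def2-TZVP this step's barrier goes from 12.9 kcal/mol to 11.0 kcal/mol: by -1.9 kcal/mol. Eight of ten of the 298 steps of its class computed alike show a move between -2.5 kcal/mol and -1.2 kcal/mol, with a median of -1.8 kcal/mol: this step lies inside that span. For a next step of this class computed alike: add the class's median to the barrier at M06-2X/def2-TZVP and allow for 0.7 kcal/mol: so near the sum came to the barrier at ωB97M-V/def2-TZVP in eight of ten or more of these steps. Tried on this step: 11.1 kcal/mol expected, 11.0 kcal/mol found at ωB97M-V/def2-TZVP: off by 0.1 kcal/mol, inside the allowance.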